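`FC(F)(F)[C:9]#[N+:8][O-:3].COC[C:7]#[CH:4]`

Five atoms make up the ring in which the bonds change: C9, N8 and O3 on one partner, C7 and C4 on the other. The reaction as drawn is `FC(F)(F)[C:9]#[N+:8][O-:3].COC[C:7]#[CH:4]>>COC[c:7]1[c:9](C(F)(F)F)[n:8][o:3][cH:4]1`. As drawn, from left to right, this step is a 1,3-dipolar cycloaddition of a nitrile oxide to an alkyne.

Take the two partners in turn. In `FC(F)(F)[C:9]#[N+:8][O-:3]`, C9 carries the trifluoromethyl group and is triple-bonded to N8. N8 carries a formal plus charge, and O3, bonded to N8, carries a formal minus charge. In `COC[C:7]#[CH:4]`, C4 is the end carbon of the triple bond and holds a hydrogen, while C7 carries the methoxymethyl group.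

Two bonds form, C9-C7 and O3-C4. They tie the two outer atoms of the one partner to the two carbons of the triple bond in the other, so a ring closes. In `COC[c:7]1[c:9](C(F)(F)F)[n:8][o:3][cH:4]1` the ring runs C7, C9, N8, O3, C4 and back to C7. The trifluoromethyl group sits on C9, the methoxymethyl group sits on C7, and the hydrogen stays on C4. C9-N8 and C7-C4 are drawn as triple bonds on the left and stand as ring bonds on the right. O3 is bonded to N8 in both drawings.

What I want from the calculation is where these atoms stand along the way, and what the energy is at each place. Read every energy as electronic energy at B3LYP-D3(BJ)/def2-SVP in the gas phase unless the sentence names something else, and every barrier as measured from the complex of the two partners. Charges are IAO charges and bond orders are Wiberg bond orders in the IAO basis.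

Look at the atom pairs C9 and C7, and O3 and C4. At 1% of the stretch of the path in which the bonds change the electronic energy at B3LYP-D3(BJ)/def2-SVP in the gas phase is 9.5 kcal/mol above the complex of the two partners, with C9-C7 at 2.53 Å (bond order 0.07), O3-C4 at 2.60 Å (0.06).

Where does the transition state lie? 23% of the stretch of the path in which the bonds change lies before the transition state.

How high does it stand? The climb to it comes out as a 13.5 kcal/mol barrier above the complex of the two partners, in electronic energy at B3LYP-D3(BJ)/def2-SVP in the gas phase. Beside that stands a 16.3 kcal/mol barrier above the complex of the two partners, in electronic energy at ωB97M-V/def2-TZVP//B3LYP-D3(BJ)/def2-SVP in the gas phase.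

By bond order, how far along is the transition state? The two forming bonds have made 19% of their change in bond order at the transition state, on average: by that measure (under 40% early, over 60% late) it is early; where it lies on the way, in per cent of the stretch, is another measure.

The path has a single stage.

Now take C9-C7 and O3-C4 again, the two bonds that form in this step. At 50% of the stretch of the path in which the bonds change the electronic energy at B3LYP-D3(BJ)/def2-SVP in the gas phase is 0.2 kcal/mol above the complex of the two partners, with C9-C7 at 1.88 Å (bond order 0.70), O3-C4 at 2.12 Å (0.52). The point at 50% of that stretch is not the path's end: its energy stands 82.0 kcal/mol above the minimum at the product end of the path. The whole path carries a reaction energy of -81.8 kcal/mol between the minima at the two ends of the path, in electronic energy at B3LYP-D3(BJ)/def2-SVP in the gas phase.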